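`Clc1ccccc1[N:7]=[N+:3]=[N-:5].C[C:2]#[C:1]Br`

Read off the structures as drawn, the reacting atoms carry three groups: a bromine atom on C1, a methyl group on C2 and a chlorophenyl ring on N7. In that ring the chlorine atom stands on the carbon next to the ring carbon that holds N7. The azide `Clc1ccccc1[N:7]=[N+:3]=[N-:5]` is a chain of three nitrogen atoms, N7, N3 and N5, attached to the ring through N7. N3 is the central atom of the chain and has a formal positive charge; the terminal N5 has a formal negative charge. Neither N3 nor N5 bears a substituent. The alkyne `C[C:2]#[C:1]Br` has C1 and C2 as the two carbons of its triple bond, and each bears one substituent, so its two ends differ: bromine at C1, methyl at C2. As drawn, two bonds form in the same step. N7-C1 forms between the substituted nitrogen of the azide and the bromine-bearing carbon, and N5-C2 forms between the terminal nitrogen and the methyl-bearing carbon. No atom leaves: every atom of both reactants is present in the product. The product `C[c:2]1[n:5][n:3][n:7](-c2ccccc2Cl)[c:1]1Br` is a triazole, a five-membered ring of three nitrogen atoms and two carbon atoms. Around that ring the atoms run N7, N3, N5, C2, C1 and back to N7. The chlorophenyl ring stays on N7, with its chlorine atom on the same ring carbon as in the azide. The bromine atom stays on C1, next to N7, and the methyl group stays on C2, next to N5. N3 and N5 remain free of substituents in the product.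
A card of this reaction's class is counted over 56 reactions that we have computed ourselves, each with a path that joins its two ends; each is, as drawn, a 1,3-dipolar cycloaddition of an azide to an alkyne; all of them pair an azide with an internal alkyne or ethyne. At ωB97M-V/def2-TZVP//B3LYP-D3(BJ)/def2-SVP in the gas phase, all energies are electronic; a barrier counts from the separated molecules. From 15.1 kcal/mol to 21.6 kcal/mol run the middle eight tenths of the card's barriers; the median of all is 20.0 kcal/mol. As an estimate for a member left out, the median of the others has a mean absolute error of 2.0 kcal/mol; for 75% of the members it lies within two kcal/mol. This reaction's own estimate, made without it, is 20.0 kcal/mol. Calculated, the barrier is 19.0 kcal/mol. Among the card's barriers this one lies inside the span that holds eight of ten. The estimate is 1.0 kcal/mol too high; this miss is smaller than the card's mean error, 2.0 kcal/mol. At the saddle point, for N7-C1 the card's middle eight tenths run from 2.15 Å to 2.30 Å, the card's estimate is 2.23 Å, the calculated length 2.24 Å; for N5-C2 the card's middle eight tenths run from 2.12 Å to 2.25 Å, the card's estimate is 2.16 Å, the calculated length 2.17 Å. Judged by how far the bond changes have come, the transition state is early.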